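Start with the diazoketone `C[CH2:2][C:4](=O)[CH:9]=[N+:7]=[N-:5]` as drawn. The carbonyl carbon C4 carries the ethyl group through its methylene C2 on one side and the diazo carbon C9 on the other. C9 bears one hydrogen and the nitrogen pair N7, N5. The products are the ketene `C[CH2:2][CH:9]=[C:4]=O` and dinitrogen `[N:7]#[N:5]`. To get there, C9-N7 breaks, C2-C4 breaks and C2-C9 forms, so the ethyl group moves from one carbon to its neighbour while the nitrogen pair departs.

What would one expect from the structures alone? The forecaster reasoned that dinitrogen is an exceptionally stable leaving group and that the diazo compound stores a great deal of energy, so the step should release energy strongly. The forecaster thought the ketene would be a comfortable closed-shell product. For the climb, the forecaster argued that the diazo carbon would have to give up its delocalisation into the carbonyl group on the way to the saddle point. It reasoned that a primary alkyl group should be only a middling migrator. The forecaster assumed that reaching the right rotamer might add some cost, counted from the lowest minimum.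

Now the energies, with the convention stated once: what follows is electronic energy at ωB97M-V/def2-TZVP on geometries from B3LYP-D3(BJ)/def2-SVP in the gas phase wherever nothing else is named, with each barrier counted from the reactant at its lowest located minimum. On the overall balance, the blind forecast of -33.0 kcal/mol for the reaction energy in electronic energy between the separate, relaxed molecules of the two sides at ωB97M-V/def2-TZVP//B3LYP-D3(BJ)/def2-SVP in the gas phase came out 0.8 kcal/mol too low, which counts as a hit. For the saddle point the calculation gives a barrier of 34.1 kcal/mol in electronic energy above the reactant at its lowest located minimum at ωB97M-V/def2-TZVP//B3LYP-D3(BJ)/def2-SVP in the gas phase. The blind forecast of 28.0 kcal/mol for the barrier in electronic energy above the reactant at its lowest located minimum at ωB97M-V/def2-TZVP//B3LYP-D3(BJ)/def2-SVP in the gas phase came out 6.1 kcal/mol too low.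

That figure is one of several for the same saddle point. With the vibrations in their ground state counted in, going from electronic energy to electronic energy with zero-point energy at B3LYP-D3(BJ)/def2-SVP in the gas phase lowers the barrier, counted from the reactant at its lowest located minimum, by 3.5 kcal/mol. Next comes the thermal step, where going from electronic energy to enthalpy at B3LYP-D3(BJ)/def2-SVP in the gas phase lowers the barrier, counted from the reactant at its lowest located minimum, by 2.9 kcal/mol. The free energy of activation is the free-energy gap between saddle point and reactant, the quantity that enters a rate expression. In that kind the same saddle point stands at a barrier of 29.3 kcal/mol in free energy (harmonic, 1 atm) above the reactant at its lowest located minimum at ωB97M-V/def2-TZVP//B3LYP-D3(BJ)/def2-SVP in the gas phase. Treating the soft vibrations differently yields a barrier of 29.7 kcal/mol in free energy (low modes after Grimme, 1 atm) above the reactant at its lowest located minimum at ωB97M-V/def2-TZVP//B3LYP-D3(BJ)/def2-SVP in the gas phase. Changing the standard state leaves a barrier of 29.7 kcal/mol in free energy (low modes after Grimme, 1 M) above the reactant at its lowest located minimum at ωB97M-V/def2-TZVP//B3LYP-D3(BJ)/def2-SVP in the gas phase.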